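I start with what the forecaster could see. It had the two drawn molecules, the list of bonds that change, the level and the medium. It had no energy, no length and no bond order. I put myself in the same position and read the structures.

The step is `CC(C)(N)[N:1]=[C:9]=O.C=[CH2:7]>>C=[CH:7][C:9](=O)[NH:1]C(C)(C)N`. To name the molecules: partner A is `C=[CH2:7]`, which bears H7 and C7, and partner B is `CC(C)(N)[N:1]=[C:9]=O`, which bears N1 and C9. In the drawing, C9 is doubly bonded to N1 on one side and to an oxygen on the other. N1 is attached to a carbon that bears two methyl groups and an amino group. C7 is one end of a plain alkene and bears H7. Two bonds form, one breaks. C9-C7 forms. N1-H7 forms. C7-H7 breaks. The reacting atoms C7, H7, N1 and C9 make a ring of four atoms at the transition state.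

Now the forecast. The forecaster reasoned that the hydrogen would have to migrate between two atoms that are themselves drawing closer. It thought the geometry of the four-membered ring would be unfavourable. The forecaster argued that the vinylic bond to hydrogen should be hard to cleave, and that the alkene would get no help from any substituent. It reasoned that the polarity of the cumulene should help somewhat. The forecaster judged that the substituted carbon next to N1 would push the barrier up, if it did anything. It therefore expected a climb well beyond what the driving force of the reaction could offset. For the geometry, the forecaster pictured a new carbon-carbon bond already advanced yet still long. It expected the hydrogen to lie roughly midway between C7 and N1. With making and breaking both expected to be about midway, it guessed a central transition state.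

Now I go to the calculation, one item at a time. I begin with geometry. The optimised saddle point has C9-C7 at 1.74 Å at the transition state. On that distance, the forecast of 2.10 Å for C9-C7 is 0.36 Å longer than the calculated value. Next I look at the hydrogen. It leaves C7, and I find C7-H7 at 1.26 Å. On the nitrogen side the structure shows N1-H7 at 1.50 Å. The forecast of 1.40 Å for N1-H7 is 0.10 Å shorter than the calculated value and counts as a hit.

How far have the bonds come? I need a convention: bond orders are Wiberg bond orders in the IAO basis, at B3LYP-D3(BJ)/def2-SVP. For the carbon-carbon bond, C9-C7 stands at 60% of its change in bond order at the transition state. For the bond to nitrogen, N1-H7 stands at 30% of its change in bond order. For the bond that is given up, C7-H7 stands at 49% of its change in bond order. Over the set, the three forming and breaking bonds have made 47% of their change in bond order on average. I also note a synchronicity of 0.83 at the transition state. As to where the saddle point lies on the path, the blind forecast that the transition state would be central holds: the transition state is central.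

Now what the climb costs. I fix the convention for energies: unless something else is named, an energy here is an electronic energy at ωB97M-V/def2-TZVP on geometries from B3LYP-D3(BJ)/def2-SVP in the gas phase, and a barrier is counted from the complex of the two partners. I split the cost between the two molecules. The 21.8 kcal/mol of electronic energy to distort partner A, the 39.3 kcal/mol of electronic energy to distort partner B and the electronic interaction energy of -3.7 kcal/mol between them add up to the barrier of 57.4 kcal/mol in electronic energy above the separated molecules at B3LYP-D3(BJ)/def2-SVP in the gas phase. Within that split, the electronic distortion energy of partner B at B3LYP-D3(BJ)/def2-SVP in the gas phase, 39.3 kcal/mol, is larger than that of partner A, 21.8 kcal/mol. The ends of the path are linked by a reaction energy of -14.1 kcal/mol in electronic energy between the minima at the two ends of the path at ωB97M-V/def2-TZVP//B3LYP-D3(BJ)/def2-SVP in the gas phase. That leaves the height itself. A second functional yields a barrier in electronic energy above the complex of the two partners at M06-2X/def2-TZVP//B3LYP-D3(BJ)/def2-SVP in the gas phase that comes to 66.0 kcal/mol. The value I commit to is a barrier in electronic energy above the complex of the two partners at ωB97M-V/def2-TZVP//B3LYP-D3(BJ)/def2-SVP in the gas phase that comes to 64.8 kcal/mol. Against this number, the blind forecast of 58.0 kcal/mol for the barrier in electronic energy above the complex of the two partners at ωB97M-V/def2-TZVP//B3LYP-D3(BJ)/def2-SVP in the gas phase lies 6.8 kcal/mol under the calculated value.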